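Let us begin with what the forecaster has in front of it: the drawn structures, the list of bonds that change, and the question. It has no geometry, no energy and no bond order from any calculation. We put the reaction on the board as `N[C@H:8]([OH:1])[C:4](O)(O)O>>O[CH:4](O)O.N[CH:8]=[O:1]`.

We read the drawing ourselves. In the reactant C8 carries an amino group, a hydrogen and the hydroxyl oxygen O1, and O1 carries H1. C8 is also bonded to C4, and C4 carries three hydroxyl groups. Between reactant and products O1-H1 breaks, C4-C8 breaks, and C4-H1 forms. In the product `N[CH:8]=[O:1]` C8-O1 rises to a double bond. The other product is `O[CH:4](O)O`. The reacting atoms O1, H1, C4 and C8 make a ring of four atoms at the transition state.

Now the forecast. The forecaster reasoned that the three hydroxyl oxygens on C4 could support positive charge on that carbon as C4-C8 stretches. It thought that the C8 and O1 fragment would then look like an alkoxide, and that H1 would be handed to C4 much like a hydride. The forecaster argued that the amino group should help by pushing electrons toward the forming carbonyl. With both fragments stabilised in the forecaster's view, the barrier was expected to sit below that of a bare four-centre hydrogen shift. The forecaster judged that the small ring and the gap that H1 must bridge would keep the barrier from being small. For the geometry, it expected H1 to lie between O1 and C4, somewhat further from C4, because it thought the carbon-hydrogen bond the longer of the two. It pictured the O1-H1 bond as stretched and C4-C8 as elongated, and it concluded that the transition state would be central.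

We turn to the calculation, geometry before energy. The saddle point shows 1.90 Å for C4-H1 and 1.04 Å for O1-H1 and 2.47 Å for C4-C8 at the transition state. A word on terms: by bond order is meant the Wiberg bond order in the IAO basis, by charge the IAO charge, at B3LYP-D3(BJ)/def2-SVP on the data set's geometries. There the calculation gives a C4-H1 bond order of 0.17 at the transition state, an O1-H1 bond order of 0.62 and a C4-C8 bond order of 0.19. For the carbonyl in the making it gives a C8-O1 bond order of 1.22. On how far each bond has come: C4-C8 has made 79% of its change in bond order, and O1-H1 has made 26% of its change in bond order. For the new bond, C4-H1 has made 19% of its change in bond order. Over the set, the three forming and breaking bonds have made 41% of their change in bond order on average. The charges bear on the hydride idea: the calculation gives a charge of 0.34 e on H1 and a charge of 0.18 e on C4. H1 is positive, more like a proton, so the guess that it would move like a hydride does not hold.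

Now we need the energies, and a convention for them: energies are given in electronic energy at B3LYP-D3/TZVP in the gas phase, unless something else is named, and a barrier is counted from the reactant as the data set optimised it on its own. Bond orders and charges are ours, at B3LYP-D3(BJ)/def2-SVP on the geometries of the RGD1 data set; the energies are that set's own, at B3LYP-D3/TZVP; the set assigned the saddle point to this reaction with a trained classifier, and it reports no path followed from it at a DFT level. The calculation gives a barrier of 74.4 kcal/mol in electronic energy at B3LYP-D3/TZVP in the gas phase (above the reactant as the data set optimised it on its own). Between the two sides it gives a 0.3 kcal/mol reaction energy in electronic energy at B3LYP-D3/TZVP in the gas phase (between the molecules of the two sides, each as the data set optimised it on its own). For the way back it gives a reverse barrier in electronic energy at B3LYP-D3/TZVP in the gas phase (above the separate products, each as the data set optimised it on its own) that comes to 74.1 kcal/mol.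

That leaves the items one at a time. On the height: the blind forecast of 40.0 kcal/mol for the barrier in electronic energy at B3LYP-D3/TZVP in the gas phase (above the reactant as the data set optimised it on its own) lies 34.4 kcal/mol under the calculated value. On the forming bond: the blind forecast of 1.35 Å for C4-H1 at the transition state is 0.55 Å shorter than the calculated value. On the hydroxyl bond: the forecast of 1.25 Å for O1-H1 is 0.21 Å longer than the calculated value. On the look of the saddle point: the blind forecast that the transition state would be central holds: this is a central transition state.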